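Right, I start at the reactant end of the path, before any bond has started to change. The reaction as drawn is `COCC(COC)[S@H+:7][Si-:1](C)C>>COCC(COC)[S:7][SiH:1](C)C`. The step drawn here, read from left to right, is a shift of a hydrogen from sulfur to silicon in the Lewis adduct of a silylene with a single thiol molecule, the second half of the insertion into the S-H bond, computed in the gas phase.

I read the left side atom by atom. S7 has three neighbours: Si1, H7 and a carbon. That carbon carries two methoxymethyl arms. S7 bears a positive formal charge. Si1 bears a negative formal charge, and its other two neighbours are methyl groups. So Si1 has three neighbours on the left.

Now the right side. Both formal charges are gone. Si1 has four neighbours there: S7, the former H7 and the two methyl groups. S7 has two neighbours: Si1 and the same carbon. I compare the two sides and commit to the list of changes. One bond forms, Si1-H7. One bond breaks, S7-H7. S7 and Si1 are joined on both sides of the arrow, so H7 passes between two atoms that are direct neighbours. The methyl groups and the methoxymethyl arms stay as drawn, and I set them aside.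

That is the whole drawing. I need numbers now, so I fix what they mean. For the energies, the level is B3LYP-D3(BJ)/def2-SVP in the gas phase, the energies are given in electronic energy and a barrier is counted from the minimum at the reactant end of the path, unless something else is named. For the bonds, the charges are IAO charges and the bond orders are of Wiberg's kind, in the IAO basis.

I put my eye on H7 and on its two partners, S7 and Si1. Once 5% of the stretch of the path in which the bonds change lies behind, the electronic energy at B3LYP-D3(BJ)/def2-SVP in the gas phase has come to 8.0 kcal/mol above the minimum at the reactant end of the path; Si1-H7 measures 2.31 Å (bond order 0.06), S7-H7 measures 1.37 Å (0.88). I hold on to the same two bonds and step along the path. How do Si1-H7 and S7-H7 stand at my next point? Once 51% of that stretch lies behind, the energy has come to 11.6 kcal/mol; Si1-H7 measures 1.78 Å (bond order 0.39), S7-H7 measures 1.53 Å (0.56).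

At 51% of that stretch the path is not yet at its end: the energy there lies 62.8 kcal/mol above the minimum at the product end of the path. The calculation gives the step a reaction energy of -51.2 kcal/mol in electronic energy between the minima at the two ends of the path at B3LYP-D3(BJ)/def2-SVP in the gas phase.

Where does the transition state lie? The transition state lies at 59% of the stretch of the path in which the bonds change. Is it early, central or late? Early or late is judged here by the bond orders: on average the two forming and breaking bonds have come 54% of their way at the transition state (early under 40%, late over 60%), which makes it central; the place on the way, in per cent of the stretch, is a second measure. I note one more thing about the profile. The path has a single stage. Now I want the height of the climb. How high is that transition state? The climb comes out as an 11.8 kcal/mol barrier in electronic energy above the minimum at the reactant end of the path at B3LYP-D3(BJ)/def2-SVP in the gas phase. Right beside it I put a 15.3 kcal/mol barrier in electronic energy above the minimum at the reactant end of the path at ωB97M-V/def2-TZVP//B3LYP-D3(BJ)/def2-SVP in the gas phase.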